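`COC(=O)C[C:5]#[N+:4][S-:6].c1cc([C:1]#[CH:2])ccn1>>COC(=O)C[c:5]1[n:4][s:6][c:1](-c2ccncc2)[cH:2]1`

`CCC[C:5]#[N+:4][S-:6].c1cc([C:1]#[CH:2])ccn1>>CCC[c:5]1[n:4][s:6][c:1](-c2ccncc2)[cH:2]1`

The two reactions shown share their class: either one, taken from left to right as drawn, is a 1,3-dipolar cycloaddition of a nitrile sulfide to an alkyne.

Both reactions start from the same alkyne: a pyridine ring bearing the triple bond C2-C1, with C1 attached to the ring and C2 at the open end, carrying a hydrogen. Both also use a nitrile sulfide with the same working end, where C5 is triple-bonded to N4 and N4 carries S6. Those two separate molecules make up the left-hand side of each reaction.

The right-hand side of each reaction is one molecule. It has a new five-membered ring containing one nitrogen and one sulfur, with the pyridine ring attached to it. In ring order, the atoms are C5, N4, S6, C1 and C2, and C2 closes back onto C5. Two bonds form: C5-C2 and S6-C1. As drawn, no bond between the labelled atoms is gone outright. The pairs C5-N4 and C2-C1 are joined on both sides, by a triple bond on the left and by a ring bond on the right.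

One group is changed from one member to the other: the group on C5. In the (methoxycarbonyl)methyl member it is a methylene carrying a methyl ester, and in the propyl member it is a straight chain of three carbons. On the left-hand side the group sits on C5 of the nitrile sulfide, and on the right-hand side it sits on the ring at C5. In both members, and on both sides, it stands directly on an atom whose bonds change.

Which member has the lower, that is the more negative, reaction energy is said only for differences above 1.0 kcal/mol; reactants and products keep their gas-phase structures, and the solvent model is applied to these in a single-point calculation; neither the kind of energy nor the level changes: each number is an electronic reaction energy at B3LYP-D3(BJ)/def2-SVP; a reaction energy is, for both members, the difference between the separate, relaxed molecules of the two sides, left-hand side subtracted from right-hand side.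

In the gas phase the (methoxycarbonyl)methyl member shows a reaction energy of -84.6 kcal/mol, the propyl member one of -80.7 kcal/mol; the difference comes to 3.9 kcal/mol, and the lower value belongs to the (methoxycarbonyl)methyl member.

In a conductor-like polarizable continuum model of toluene the reaction energy of the (methoxycarbonyl)methyl member is -81.9 kcal/mol and that of the propyl member -78.3 kcal/mol, so that the (methoxycarbonyl)methyl member lies 3.6 kcal/mol lower.

Run the propyl member's reaction forwards and the (methoxycarbonyl)methyl member's backwards, on paper: the energy of that exchange is the propyl member's reaction energy less the (methoxycarbonyl)methyl member's.

From the gas phase to the conductor-like model of toluene, +2.7 kcal/mol is the shift of the (methoxycarbonyl)methyl member's reaction energy and +2.4 kcal/mol that of the propyl member's; that takes the difference from +3.9 kcal/mol to +3.6 kcal/mol: a change of 0.3 kcal/mol.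

For this class the count runs over 363 pairs, which draw on 281 reactions: a pair's difference changes by a median of 0.2 kcal/mol, against 1.8 kcal/mol for a reaction energy alone, both as sizes; in eight pairs out of ten the change is 0.6 kcal/mol or less; a lower member is named in the gas phase in 186 pairs; in the conductor-like model of toluene that member stays lower in 176, gives way in none, and the call is too close in 10; this pair is part of that count.

For one more pair from the class, the difference in the gas phase is kept as the estimate in the conductor-like model of toluene, with 0.6 kcal/mol either way covering eight cases out of ten; of the 186 ranked pairs the ranking survives in 176; one reaction energy alone shifts by 1.8 kcal/mol in the median, at least double the 0.2 kcal/mol of a difference; agreement between the two settings is counted; the accuracy of the continuum model is a separate matter.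

This pair: a change of 0.3 kcal/mol in the difference, within the 0.6 kcal/mol that covers eight pairs in ten; in the gas phase as in the conductor-like model of toluene, the lower reaction energy belongs to the (methoxycarbonyl)methyl member.

How often such an estimate holds was counted on some computed cases of the class; for further cases it may hold less often.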